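Take the step as drawn, `COC[C@H]1C[C@@:2]2(C(=O)OC)[CH:9]=[CH:8][C@@H:7]1[O:5][C:6]2=O>>COC[C@H]1C[C:2](C(=O)OC)=[CH:9][CH:8]=[CH:7]1.O=[C:6]=[O:5]`, and look at what sits around the reacting atoms. C2 carries the methyl ester group and is bonded to the lactone carbonyl carbon C6 and to the alkene carbon C9. C7 carries the lactone oxygen O5 and stands beside the other alkene carbon, C8. The ring carbon on the far side of C7 bears a methoxymethyl side chain.

As drawn, from left to right, this step is a retro-Diels-Alder loss of carbon dioxide from the bicyclic adduct of a 2-pyrone and an alkene.

Which bonds have to change? C2-C6 breaks and C7-O5 breaks, so O5 and C6 leave as carbon dioxide, where O5-C6 rises to a double bond. In the six-membered ring that stays, C2-C9 and C8-C7 each rise to a double bond, and C9-C8 drops to a single bond.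

What height would you guess from the drawing alone? The forecaster reasoned that the strong drive to form carbon dioxide would pull the barrier beneath that of an ordinary hydrocarbon case. The forecaster argued that the two sigma bonds lost would be largely repaid by the pi bonds of carbon dioxide and by conjugation of the new diene with the ester. To the forecaster, the step should therefore run downhill.

Barriers are counted from the reactant at its lowest located minimum; unless something else is named they are given in electronic energy, in the gas phase, at ωB97M-V/def2-TZVP//B3LYP-D3(BJ)/def2-SVP. The calculation finds a 37.9 kcal/mol barrier in electronic energy above the reactant at its lowest located minimum at ωB97M-V/def2-TZVP//B3LYP-D3(BJ)/def2-SVP in the gas phase. The blind forecast of 31.0 kcal/mol for the barrier in electronic energy above the reactant at its lowest located minimum at ωB97M-V/def2-TZVP//B3LYP-D3(BJ)/def2-SVP in the gas phase lies 6.9 kcal/mol under the calculated value.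

Is that the one barrier? Each kind of energy gives its own. With the zero-point term you have a 35.6 kcal/mol barrier in electronic energy with zero-point energy above the reactant at its lowest located minimum at ωB97M-V/def2-TZVP//B3LYP-D3(BJ)/def2-SVP in the gas phase. As enthalpy, the same saddle point stands at a 36.0 kcal/mol barrier in enthalpy above the reactant at its lowest located minimum at ωB97M-V/def2-TZVP//B3LYP-D3(BJ)/def2-SVP in the gas phase. The free energy of activation is the difference in Gibbs free energy between the saddle point and the reactant, the quantity that enters the rate of the step. The harmonic treatment gives a 35.2 kcal/mol barrier in free energy (harmonic, 1 atm) above the reactant at its lowest located minimum at ωB97M-V/def2-TZVP//B3LYP-D3(BJ)/def2-SVP in the gas phase. Changing the standard state gives a 35.2 kcal/mol barrier in free energy (harmonic, 1 M) above the reactant at its lowest located minimum at ωB97M-V/def2-TZVP//B3LYP-D3(BJ)/def2-SVP in the gas phase. Another treatment of the low modes gives a 35.3 kcal/mol barrier in free energy (low modes after Grimme, 1 atm) above the reactant at its lowest located minimum at ωB97M-V/def2-TZVP//B3LYP-D3(BJ)/def2-SVP in the gas phase. Its counterpart for the other standard state is a 35.3 kcal/mol barrier in free energy (low modes after Grimme, 1 M) above the reactant at its lowest located minimum at ωB97M-V/def2-TZVP//B3LYP-D3(BJ)/def2-SVP in the gas phase.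

What happens when you keep the geometries and change the method? On the geometries optimised at B3LYP-D3(BJ)/def2-SVP, the saddle point's and those of the minima on both sides, the barrier in electronic energy above the reactant at its lowest located minimum in the gas phase comes to 30.5 kcal/mol at B3LYP-D3(BJ)/def2-SVP, 38.1 kcal/mol at M06-2X/def2-TZVP, 35.1 kcal/mol at ωB97X-D/6-311+G(d,p) and 37.9 kcal/mol at ωB97M-V/def2-TZVP. Set against B3LYP-D3(BJ)/def2-SVP, M06-2X/def2-TZVP//B3LYP-D3(BJ)/def2-SVP raises the barrier, counted from the reactant at its lowest located minimum, by 7.6 kcal/mol, both in electronic energy in the gas phase. In the same comparison, set against B3LYP-D3(BJ)/def2-SVP, ωB97X-D/6-311+G(d,p)//B3LYP-D3(BJ)/def2-SVP raises the barrier, counted from the reactant at its lowest located minimum, by 4.6 kcal/mol, both in electronic energy in the gas phase.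

And the surroundings? Going from the gas phase to a conductor-like polarizable continuum model of toluene at B3LYP-D3(BJ)/def2-SVP, in electronic energy, lowers the barrier, counted from the reactant at its lowest located minimum, by 1.1 kcal/mol. Meanwhile, going from the gas phase to the SMD (solvation model based on density) continuum model of toluene at B3LYP-D3(BJ)/def2-SVP, in electronic energy, moves the barrier, counted from the reactant at its lowest located minimum, by 0.7 kcal/mol, which counts as about the same. Going from the gas phase to a conductor-like polarizable continuum model of acetonitrile at B3LYP-D3(BJ)/def2-SVP, in electronic energy, lowers the barrier, counted from the reactant at its lowest located minimum, by 2.2 kcal/mol. Likewise, going from the gas phase to the SMD (solvation model based on density) continuum model of acetonitrile at B3LYP-D3(BJ)/def2-SVP, in electronic energy, lowers the barrier, counted from the reactant at its lowest located minimum, by 1.9 kcal/mol.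

Where does the step lead? The path has a reaction energy of -9.6 kcal/mol in electronic energy between the minima at the two ends of the path at ωB97M-V/def2-TZVP//B3LYP-D3(BJ)/def2-SVP in the gas phase. Its two ends also show a reaction energy of -14.3 kcal/mol in electronic energy between the minima at the two ends of the path at B3LYP-D3(BJ)/def2-SVP in the gas phase. The step has a reaction energy of -5.5 kcal/mol in electronic energy between the separate, relaxed molecules of the two sides at ωB97M-V/def2-TZVP//B3LYP-D3(BJ)/def2-SVP in the gas phase. The blind forecast of -12.0 kcal/mol for the reaction energy in electronic energy between the separate, relaxed molecules of the two sides at ωB97M-V/def2-TZVP//B3LYP-D3(BJ)/def2-SVP in the gas phase lies 6.5 kcal/mol under the calculated value.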